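The bonds to make and break, by their labels, are read off `CC(=O)Oc1ccc(/[N:4]=[CH:2]/[C:8](C)=[N+:3]=[N-:6])cc1>>CC(=O)Oc1ccc(-[n:4]2[cH:2][c:8](C)[n:3][n:6]2)cc1`: N4-N6 is made, and no bond is broken outright.

As drawn, from left to right, this step is a ring closure of an alpha-diazoimine to a 1,2,3-triazole.

What does the reactant hold at these atoms? A benzene ring carries an acetate ester through its oxygen and, para to that oxygen, N4. N4 is joined by a double bond to C2, and C2 bears one hydrogen. A single bond joins C2 to C8, which carries a methyl group and a double bond to N3. N3 is doubly bonded to N6 and bears the formal positive charge. N6 bears the formal negative charge and has N3 as its one neighbour.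

Which atoms meet? N4 and N6 are the two ends of the chain N4, C2, C8, N3, N6. The new N4-N6 bond joins these ends and closes a five-membered ring.

What becomes of the bonds along that chain, as drawn? N4-C2 drops to a single bond. C2-C8 rises to a double bond. C8-N3 drops to a single bond.

What does each nitrogen at the new bond bear in the product? N6 now has two neighbours, N3 and N4. N4 has three: the carbon of the benzene ring, C2 and N6. The formal charges of the reactant are gone from N3 and N6.

The two barriers told here count from the minimum at the reactant end of the path; in this class one molecule passes through the saddle point; all at B3LYP-D3(BJ)/def2-SVP in the gas phase, the geometries and harmonic frequencies too.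

At absolute zero the vibrations still hold energy, the zero-point energy; its change up to the saddle point corrects the electronic barrier.

-0.2 kcal/mol: that is the correction of this step, whose barrier is 6.7 kcal/mol in electronic energy and 6.5 kcal/mol with zero-point energy.

Over 38 counted steps of the class: a median correction of -0.2 kcal/mol, -0.3 kcal/mol to -0.1 kcal/mol for four in five; this step's correction lies inside that range.

For a further step of the class: its electronic barrier less 0.2 kcal/mol, margin 0.1 kcal/mol: enough in at least four of five counted steps.

On this step the rule predicts 6.5 kcal/mol, the calculation finds 6.5 kcal/mol, 0.0 kcal/mol away, inside the margin.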